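The ring in which the bonds change has six atoms and is a boat at the transition state, and the reaction as drawn shows which atoms they are: `CO[B:4](OC)[CH2:3][CH:6]=[CH2:8].c1csc([CH:5]=[O:7])c1>>CO[B:4](OC)[O:7][C@@H:5](c1cccs1)[CH2:8][CH:6]=[CH2:3]`

The ring runs through B4, C3, C6, C8, C5 and O7 and closes back on B4. As drawn, from left to right, this step is an allylboration of an aldehyde. C8-C5 and B4-O7 form, C3-B4 breaks, C6-C3 rises to a double bond, and C8-C6 and O7-C5 drop to single bonds.

How high is the saddle point of this ring, and how many numbers can claim the name of barrier? Unless something else is named, an energy here is an electronic energy at ωB97M-V/def2-TZVP on geometries from B3LYP-D3(BJ)/def2-SVP in the gas phase, and a barrier is counted from the separated molecules. For this step the calculation finds a barrier in electronic energy above the separated molecules at ωB97M-V/def2-TZVP//B3LYP-D3(BJ)/def2-SVP in the gas phase that comes to 12.3 kcal/mol.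

What does vibration do to that figure? Zero-point energy is the vibrational energy that a molecule keeps even in its lowest state. With this term included, the computed step has a barrier in electronic energy with zero-point energy above the separated molecules at ωB97M-V/def2-TZVP//B3LYP-D3(BJ)/def2-SVP in the gas phase that comes to 13.5 kcal/mol.

What comes next, once heat enters the count? The step now shows a barrier in enthalpy above the separated molecules at ωB97M-V/def2-TZVP//B3LYP-D3(BJ)/def2-SVP in the gas phase that comes to 12.5 kcal/mol.

And once temperature and the full thermal terms enter? Here the model yields a barrier in free energy (harmonic, 1 atm) above the separated molecules at ωB97M-V/def2-TZVP//B3LYP-D3(BJ)/def2-SVP in the gas phase that comes to 29.1 kcal/mol.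

How does the handling of the low modes enter? The saddle point then stands behind a barrier in free energy (low modes after Grimme, 1 atm) above the separated molecules at ωB97M-V/def2-TZVP//B3LYP-D3(BJ)/def2-SVP in the gas phase that comes to 28.8 kcal/mol.

What does the standard state do? The same handling with the other standard state leaves a barrier in free energy (low modes after Grimme, 1 M) above the separated molecules at ωB97M-V/def2-TZVP//B3LYP-D3(BJ)/def2-SVP in the gas phase that comes to 26.9 kcal/mol.

Where does the count begin, once the two partners have met on the way to the ring? The calculation has a barrier in electronic energy above the complex of the two partners at ωB97M-V/def2-TZVP//B3LYP-D3(BJ)/def2-SVP in the gas phase that comes to 17.7 kcal/mol.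

And the free energy, with the same handling of the low modes? That line of the count ends in a barrier in free energy (low modes after Grimme, 1 atm) above the complex of the two partners at ωB97M-V/def2-TZVP//B3LYP-D3(BJ)/def2-SVP in the gas phase that comes to 20.3 kcal/mol.

How far apart do the two starting points lie? Counted from the complex of the two partners the barrier in electronic energy at B3LYP-D3(BJ)/def2-SVP in the gas phase is 8.0 kcal/mol higher than counted from the separated molecules. Keep basis-set superposition in mind: with a double-zeta basis, partners that sit close use each other's basis functions, so the complex and the saddle point both come out a few kcal/mol too low relative to the separated molecules.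

Where does the step lead? The path ends in `C=CC[C@@H](OB(OC)OC)c1cccs1`. For this path the calculation reports a reaction energy in electronic energy between the minima at the two ends of the path at ωB97M-V/def2-TZVP//B3LYP-D3(BJ)/def2-SVP in the gas phase that comes to -34.6 kcal/mol. Beside it stands a reaction energy in electronic energy between the minima at the two ends of the path at B3LYP-D3(BJ)/def2-SVP in the gas phase that comes to -32.4 kcal/mol.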